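`[c:1]1([n:5](nc(C(F)(F)F)c1)C)[C:2]([NH:4][c:6]1c(cc(S(=O)(N2CCCC2)=O)cc1)O)=[O:7]`

Around C2-N4 sit O7 on C2, H4 on N4, a pyrazole ring joined to C2 through C1, and a benzene ring joined to N4 through C6. That benzene ring carries a hydroxyl group on the carbon next to C6, and the pyrazole has a methyl group on N5, beside C1.

Here is the molecule, drawn the same at both ends of the step: `[c:1]1([n:5](nc(C(F)(F)F)c1)C)[C:2]([NH:4][c:6]1c(cc(S(=O)(N2CCCC2)=O)cc1)O)=[O:7]`

The moving part is C2-N4. The step is a rotation around the bond from carbon to nitrogen in an N-aryl amide. The side of O7 is held by H4 at the outset and by C6 at the finish. The neural network potential OrbMol v2 provided both geometries and energies.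

The forecaster took the outset for the strained form, with the benzene ring pressed against the pyrazole and its methyl group, twisted and losing some conjugation. The hydroxyl group seemed to matter most, as at the finish it could donate a hydrogen bond to O7 while the ring stayed almost in the amide plane. That bond, added to the ordinary preference of a secondary anilide, pointed to a clearly downhill step. For the barrier, the forecaster began from the usual cost of turning such an anilide out of its favoured form, noting that the aryl group weakened donation from N4 into the carbonyl and that the electron-poor pyrazole only partly offset this. Leaving from the strained form took a good part off that cost, and the hydroxyl group might keep some contact with N4 or O7 at the top. There the forecaster pictured conjugation lost and N4 pyramidalised, with C2-N4 stretched.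

Now the calculation. Gas-phase electronic energy is meant, counted from the first minimum. Climbing to the top costs a barrier of 9.4 kcal/mol. The path was traced from a single initial conformer. For the barrier the forecast came to 12.0 kcal/mol, 2.6 kcal/mol too high. The step ends 5.1 kcal/mol below its start. The forecast of -7.5 kcal/mol for end minus start ended up 2.4 kcal/mol too low. The same profile also gives a return barrier of 14.5 kcal/mol. The potential approximates ωB97M-V/def2-TZVPD.

On to the geometry, starting with the axis. C2-N4 runs from 1.37 Å through 1.44 Å at the top to 1.36 Å. The guess for the axis at the saddle point, 1.43 Å, was 0.01 Å too short.

The neighbours join in too. The group joined through C1-C2 turns as well. The departure from flat about C1-C2 reads about 0° at the top, against about 30° at the outset and about 15° at the finish. A turn about N4-C6 comes with the motion.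

Next, the atoms on N4. At the top the dihedral angle O7-C2-N4-H4 comes to 68°; it is about 15° at the outset and about 175° at the finish. The torsion angle O7-C2-N4-C6 goes from about -165° at the outset to -64° at the top and to about 0° at the finish. At the top both groups on N4 lean toward O7, one on each face of the carbonyl plane. At the top the total of the bond angles around N4 comes to about 340°; it is 360° at the outset and 360° at the finish. C2-O7 moves from 1.22 Å at the outset to 1.20 Å at the top and to 1.22 Å at the finish. Just one of the two ways over the top was calculated.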